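`[H]/[N:2]=[C:6](/C)N.N/[CH:9]=[CH:8]\O`

Which bonds between C6, N2, C8 and C9 have to be made, and which have to give up a double bond, in `[H]/[N:2]=[C:6](/C)N.N/[CH:9]=[CH:8]\O>>C[C:6]1(N)[NH:2][CH:9](N)[CH:8]1O`? Sorted by what happens to the bonds, this step stands with steps that start from two molecules, from a public data set, recomputed alike, in which likewise a carbon-carbon bond forms, a carbon-nitrogen bond forms, a carbon-carbon double bond becomes a single bond and a carbon-nitrogen double bond becomes a single bond. Of a structure only the changing bonds, and which of them have an atom in common, decide on membership; 10 non-hydrogen atoms is the largest member's size.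

What are the two molecules? In the left-hand one, C6 carries a methyl group and an amino group and is joined by a double bond to N2, and N2 bears one hydrogen. The right-hand one is an alkene of two carbons: C9 carries an amino group and one hydrogen, C8 carries a hydroxyl group and one hydrogen, and a double bond joins them. Where do the new bonds go? You read that off the labels. C6-C8 forms between the carbon with the methyl group and the carbon with the hydroxyl group. N2-C9 forms between the nitrogen and the carbon with the amino group. And the double bonds? C8-C9 drops to a single bond, and C6-N2 drops to a single bond. What do you get? A saturated ring through C6, N2, C9 and C8, in which C6 now bears its methyl and amino groups, N2 one hydrogen, C9 an amino group and one hydrogen, and C8 a hydroxyl group and one hydrogen.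

Geometries from B3LYP-D3(BJ)/def2-SVP; on them electronic energies in the gas phase, barriers from the separated molecules. This step's barrier is 44.9 kcal/mol at B3LYP-D3(BJ)/def2-SVP and 46.9 kcal/mol at ωB97M-V/def2-TZVP: it moves by +2.0 kcal/mol. Over 85 steps of the class, computed alike, that change has a median of +2.7 kcal/mol; its middle eight tenths run from +1.2 kcal/mol to +4.6 kcal/mol: this step lies inside that span. For a next step computed alike expect the barrier at ωB97M-V/def2-TZVP within 1.9 kcal/mol of its barrier at B3LYP-D3(BJ)/def2-SVP plus the class's median: the sum lay that near in eight of ten or more of the steps counted. Two distances for this step: 2.0 kcal/mol between its barriers at B3LYP-D3(BJ)/def2-SVP and at ωB97M-V/def2-TZVP as they stand, 0.7 kcal/mol once the median is added (47.6 kcal/mol): the latter is within the allowance. This step is itself among the 85 steps counted.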